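The groups around the reacting atoms can be read straight from the drawing: `Cc1cc(c(C(C)C)[c:7]c1OC[CH:9]=[CH2:5])S(=O)(=O)Nc1cnccn1>>O=S(c1cc(C)c2[c:7](c1C(C)C)[CH2:5][CH:9]CO2)(=O)Nc1nccnc1`. C7 is the ring carbon that carries the unpaired electron and no hydrogen. On one side it is bonded to the ring carbon bearing the isopropyl group, and on the other to the ring carbon bearing the oxygen. That oxygen holds a methylene group, which is bonded to C9, and C9 is double-bonded to the terminal carbon C5. The methyl group stands on the ring carbon next to the oxygen-bearing one, and the sulfonamide with its pyrazine ring stands next to the isopropyl carbon. In kind, the step is an attack of an aryl radical on an allyl group that closes a six-membered ring. C5-C7 is the new bond, and C5-C9 becomes single. In the product, as drawn, C9 carries the unpaired electron.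

What does the double bond look like in the reactant? The optimised structure has C5-C9 of length 1.32 Å at the path's reactant end. How close are C5 and C7 at the saddle, and how much has the double bond stretched there? The calculation finds a C5-C7 separation of 2.30 Å in the transition structure, with C5-C9 at 1.35 Å in the transition structure. The product has C5-C7 of length 1.52 Å at the path's product end, with a C5-C9 separation of 1.49 Å at the product end.

How large is the barrier, and where does the step finish? For the energies, barriers start from the path's first minimum, as gas-phase free energy (low modes after Grimme, 1 atm and 298 K). The structures and energies are those of a neural network potential named OrbMol v2. This step has a barrier of 9.5 kcal/mol. It comes with a reaction energy that comes to -29.6 kcal/mol from start to end of the path. The barrier comes from one starting conformer. The potential was built to copy ωB97M-V with def2-TZVPD.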